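For the step `O=[C:2]1[C@H:9]2[CH:3]=[C:1](C(F)(F)F)[C@@H:10]([O:6]1)[CH:4]=[C:5]2C(F)F>>O=[C:2]=[O:6].FC(F)[c:5]1[cH:9][cH:3][c:1](C(F)(F)F)[cH:10][cH:4]1`, how far along its path does the saddle point lie, and where does that stand among the steps of its class?

Two bonds have to break, C9-C2 and C10-O6, and the drawing marks no bond forming between atoms that start apart. The step drawn here, read from left to right, is a retro-Diels-Alder loss of carbon dioxide from the bicyclic adduct of a 2-pyrone and an alkyne.

The reactant, `O=[C:2]1[C@H:9]2[CH:3]=[C:1](C(F)(F)F)[C@@H:10]([O:6]1)[CH:4]=[C:5]2C(F)F`, has two bridgeheads, C9 and C10, each bearing one hydrogen. Three bridges of two atoms join them. In the lactone bridge, C2 carries the carbonyl oxygen and is bonded to C9, while the ring oxygen O6 is bonded to C2 and C10. In the second bridge, C3 is bonded to C9 and C1 to C10, with a double bond drawn between C3 and C1. In the third, C5 is bonded to C9 and C4 to C10, with a double bond drawn between C5 and C4. Any two of the three bridges, with the bridgeheads, make a six-membered ring.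

The substituents stand on the carbon bridges. C1 bears a trifluoromethyl group and is the neighbour of C10, the bridgehead that holds the ring oxygen. C5 bears a difluoromethyl group and is the neighbour of C9, the bridgehead that holds the carbonyl carbon. C3 and C4 each bear one hydrogen.

Now the step itself. C9-C2 breaks and C10-O6 breaks, which sets the lactone bridge free as carbon dioxide, `O=[C:2]=[O:6]`. O6-C2 rises to a double bond, and C2 then has a double bond to each of its two oxygens. The six carbons left behind, in the ring order C5, C9, C3, C1, C10, C4, make up the benzene ring of `FC(F)[c:5]1[cH:9][cH:3][c:1](C(F)(F)F)[cH:10][cH:4]1`. C9 and C10 have each lost one ring-external partner and keep their hydrogens. C1 and C5 stand opposite each other in this ring, and each keeps its fluorinated group. One molecule goes in and two come out.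

At B3LYP-D3(BJ)/def2-SVP in the gas phase: electronic energies, counted from the minimum at the reactant end of the path; a bond's progress is the share made of its change in Wiberg bond order between the path's two ends. This step's barrier is 15.5 kcal/mol and its reaction energy -52.9 kcal/mol. The saddle point has C9-C2 at 1.77 Å (bond order 0.62) and C10-O6 at 1.91 Å (bond order 0.46). There the two breaking bonds have come 40% of their way on the mean; in its class, 372 steps computed alike, the median is 39% and eight of ten lie between 36% and 41%: this step lies at the upper edge of that span, within a point of its end. These steps split at their median reaction energy, -53.4 kcal/mol: the more downhill half has its saddle points at a median of 39%, the other half at 39%: within a point of each other: in this class the two halves do not part; this step is of the less downhill half. Over 167 classes computed alike the classes' saddle points lie at a median of 26% in the most downhill third of the classes, by their median reaction energies (-107.9 kcal/mol to -35.0 kcal/mol), of 39% in the middle third and of 51% in the third at the uphill end (-7.8 kcal/mol to +38.4 kcal/mol); this step's class, at -53.4 kcal/mol, stands in the first third; for related steps textbooks know this direction, the more downhill the earlier the saddle point, as the Hammond postulate. Over the steps of this step's class the bond in C9-C2's place is the further along at the saddle point in 0 of every 100, the one in C10-O6's place in 83; in 17 the two are level or no call can be made; in this step C10-O6 is the further along. On a next step of this step's class allow for 3 points to either side of the class's median: eight of ten or more of its steps lie within that.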